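`C[C@@:4](c1ccccc1F)([CH2:5][CH:2]=[CH2:8])[CH:1]=[CH2:9]`

C4 bears no hydrogen. It carries a methyl group, an ortho-fluorophenyl ring, a vinyl arm made of C1 and C9, and an allyl arm that runs through C5 and C2 to C8. Its neighbour C1 holds the double bond to the terminal carbon C9, and C2 holds the double bond to the terminal carbon C8.

What do the structures say happens? The reaction as drawn is `C[C@@:4](c1ccccc1F)([CH2:5][CH:2]=[CH2:8])[CH:1]=[CH2:9]>>C/[C:4](c1ccccc1F)=[CH:1]/[CH2:9][CH2:8][CH:2]=[CH2:5]`. C8-C9 forms and C5-C4 breaks. C4-C1 rises to a double bond, and C2-C5 rises to a double bond. C8-C2 drops to a single bond, and C1-C9 drops to a single bond.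

As drawn, from left to right, this step is a Cope rearrangement.

At the transition state the reacting atoms form a ring of six atoms, in the boat shape.

What would one expect from the drawings alone? The forecaster reasoned that two terminal alkenes would give way to one trisubstituted alkene conjugated with the aryl ring plus one monosubstituted alkene. It thought that this trade would release energy. A boat ring should suffer from eclipsing along the forming and breaking bonds and from poor overlap between the two allyl halves. Partial radical character at C4 should be stabilised by the aryl ring, which would lower the cost somewhat. The forecaster concluded that the barrier would come from a balance of these effects.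

How high is the climb? Unless something else is named, an energy here is an electronic energy at ωB97M-V/def2-TZVP on geometries from B3LYP-D3(BJ)/def2-SVP in the gas phase and a barrier is counted from the reactant at its lowest located minimum. For this boat saddle point the calculation gives a barrier of 46.2 kcal/mol at ωB97M-V/def2-TZVP//B3LYP-D3(BJ)/def2-SVP in the gas phase, in electronic energy, above the reactant at its lowest located minimum. The blind forecast of 37.0 kcal/mol for the barrier in electronic energy above the reactant at its lowest located minimum at ωB97M-V/def2-TZVP//B3LYP-D3(BJ)/def2-SVP in the gas phase lies 9.2 kcal/mol under the calculated value.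

Does the count have another starting point? The reactant offers one in the minimum where the path itself begins. That count yields a barrier of 43.9 kcal/mol at ωB97M-V/def2-TZVP//B3LYP-D3(BJ)/def2-SVP in the gas phase, in electronic energy, above the minimum at the reactant end of the path.

What does the choice of method do to the climb? Level after level on the same structures (the saddle point and the minima on both sides, from B3LYP-D3(BJ)/def2-SVP), the barrier in electronic energy above the reactant at its lowest located minimum in the gas phase reads 36.6 kcal/mol at B3LYP-D3(BJ)/def2-SVP, 40.3 kcal/mol at PBE0-D3(BJ)/def2-SVP, 39.5 kcal/mol at PBE0-D3(BJ)/def2-TZVP, 45.7 kcal/mol at ωB97X-D/def2-TZVP and 46.2 kcal/mol at ωB97M-V/def2-TZVP. Set against the geometry's own level, in electronic energy in the gas phase, the change from B3LYP-D3(BJ)/def2-SVP to PBE0-D3(BJ)/def2-SVP//B3LYP-D3(BJ)/def2-SVP raises the barrier, counted from the reactant at its lowest located minimum, by 3.7 kcal/mol. A second shift comes from the same starting level: in electronic energy in the gas phase, the change from B3LYP-D3(BJ)/def2-SVP to PBE0-D3(BJ)/def2-TZVP//B3LYP-D3(BJ)/def2-SVP raises the barrier, counted from the reactant at its lowest located minimum, by 2.9 kcal/mol. The third shift starts there too: in electronic energy in the gas phase, the change from B3LYP-D3(BJ)/def2-SVP to ωB97X-D/def2-TZVP//B3LYP-D3(BJ)/def2-SVP raises the barrier, counted from the reactant at its lowest located minimum, by 9.1 kcal/mol.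

Where does the step lead? The geometry's own level gives a -9.3 kcal/mol reaction energy at B3LYP-D3(BJ)/def2-SVP in the gas phase, in electronic energy, between the minima at the two ends of the path. The step also has a -7.4 kcal/mol reaction energy at ωB97M-V/def2-TZVP//B3LYP-D3(BJ)/def2-SVP in the gas phase, in electronic energy, between the minima at the two ends of the path. The calculation adds a -5.1 kcal/mol reaction energy at ωB97M-V/def2-TZVP//B3LYP-D3(BJ)/def2-SVP in the gas phase, in electronic energy, between the reactant and the product, each at its lowest located minimum. The blind forecast of -6.0 kcal/mol for the reaction energy in electronic energy between the reactant and the product, each at its lowest located minimum at ωB97M-V/def2-TZVP//B3LYP-D3(BJ)/def2-SVP in the gas phase lies 0.9 kcal/mol under the calculated value and counts as a hit.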